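The exam question asks for one reaction step to be followed along its path: where the transition state lies, how high the barrier stands, and in what sequence the two new carbon-carbon bonds arise.

At the reactant end the molecule is a single open chain, `CCC(=O)/[CH:9]=[CH:1]/[CH:4]=[CH:5]/COC[CH:8]=[CH2:3]`, and it holds no ring. The carbonyl group of the ketone, which also carries an ethyl group, stands on C9. C9 is double-bonded to C1, C1 is joined by a single bond to C4, and C4 is double-bonded to C5. From C5 a methylene group, an ether oxygen and a second methylene group lead to C8, and C8 is double-bonded to the terminal carbon C3.

The step as drawn is `CCC(=O)/[CH:9]=[CH:1]/[CH:4]=[CH:5]/COC[CH:8]=[CH2:3]>>CCC(=O)[C@H:9]1[CH2:3][C@H:8]2COC[C@H:5]2[CH:4]=[CH:1]1`. The step drawn here, read from left to right, is an intramolecular Diels-Alder reaction. Two bonds form, C5-C8 and C9-C3. C4-C1 rises to a double bond, while C5-C4, C1-C9 and C8-C3 each drop to a single bond. The product holds a six-membered ring of carbon atoms fused to a five-membered ring with the oxygen in it.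

For the account that comes, unless something else is named, an energy here is an electronic energy at B3LYP-D3(BJ)/def2-SVP in the gas phase, and a barrier is counted from the minimum at the reactant end of the path. Likewise, by bond order is meant the Wiberg bond order in the IAO basis, by charge the IAO charge. Take the two pairs of atoms that must end up bonded, C5 with C8 and C9 with C3. For these atoms, at 23% of the stretch of the path in which the bonds change the electronic energy at B3LYP-D3(BJ)/def2-SVP in the gas phase is 12.7 kcal/mol above the minimum at the reactant end of the path, with C5-C8 at 2.47 Å (bond order 0.12), C9-C3 at 2.50 Å (0.13).

Where does the transition state lie? The transition state lies at 46% of the stretch of the path in which the bonds change. Judged by how far the bond changes have come, the transition state is early. At the transition state the ring fusion is cis, and the carbonyl group on C9 is s-cis, its oxygen on the same side of its bond to C9 as the double bond C1-C9.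

How high is the barrier? The calculation gives a barrier in electronic energy above the minimum at the reactant end of the path at B3LYP-D3(BJ)/def2-SVP in the gas phase that comes to 17.2 kcal/mol. Beside it stands a barrier in electronic energy above the minimum at the reactant end of the path at ωB97M-V/def2-TZVP//B3LYP-D3(BJ)/def2-SVP in the gas phase that comes to 21.6 kcal/mol.

Do C9-C3 and C5-C8 change together, or one after the other? Along the path C9-C3 and C5-C8 change together. How do the two bonds compare at the transition state? At the transition state, C9-C3 and C5-C8 are about equally far along. The path runs in one stage.

Back at C5 and C8, and at C9 and C3, at 97% of the stretch of the path in which the bonds change the electronic energy at B3LYP-D3(BJ)/def2-SVP in the gas phase is 21.6 kcal/mol below the minimum at the reactant end of the path, with C5-C8 at 1.67 Å (bond order 0.92), C9-C3 at 1.70 Å (0.91). The point at 97% of that stretch is not the path's end: its energy stands 13.2 kcal/mol above the minimum at the product end of the path. The step has a reaction energy in electronic energy between the minima at the two ends of the path at B3LYP-D3(BJ)/def2-SVP in the gas phase that comes to -34.8 kcal/mol.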